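Bonds to make and break in `C[C:8]1=[C:2](O)[CH2:9][C:6](C)(N)[NH:4]1>>C/[C:8]([C:2](O)=[CH2:9])=[NH+:4]/[C-:6](C)N`: C6-C9 breaks, and nothing new forms between atoms that start apart. C9-C2 and C8-N4 rise to double bonds and C2-C8 drops to a single bond. C6-N4 is drawn as a single bond on both sides.

Reading the left side: a ring of five atoms, C8, C2, C9, C6 and N4. C8 and C2 share the ring double bond. C2 carries the hydroxyl group, C8 carries a methyl group, C9 is the ring methylene, and C6 carries a methyl group and an amino group. N4 has one hydrogen. On the right side the ring is open. C9 is now a methylene end on C2, which keeps its hydroxyl group. N4 bears a formal plus charge and C6 a formal minus charge, so a neutral ring becomes an open chain with two formal charges.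

The saddle point and the minima on both sides were optimised at B3LYP-D3(BJ)/def2-SVP in gas phase. Every other level in these notes is a single point on those same structures. Open questions: how high is the saddle point above the ring, what reaction energy goes with the opening, and what does each of the other levels give for the same two quantities?

Unless something else is named, an energy here is an electronic energy at B3LYP-D3(BJ)/def2-SVP in the gas phase, and a barrier is counted from the minimum at the reactant end of the path. For the climb to the saddle point, the calculation finds a barrier of 43.7 kcal/mol in electronic energy above the minimum at the reactant end of the path at B3LYP-D3(BJ)/def2-SVP in the gas phase. The open chain at the other end comes with a 36.1 kcal/mol reaction energy in electronic energy between the minima at the two ends of the path at B3LYP-D3(BJ)/def2-SVP in the gas phase.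

Now take the dispersion term away and keep the basis set. That leaves a barrier of 43.6 kcal/mol in electronic energy above the minimum at the reactant end of the path at B3LYP/def2-SVP//B3LYP-D3(BJ)/def2-SVP in the gas phase. The open chain then comes with a 35.9 kcal/mol reaction energy in electronic energy between the minima at the two ends of the path at B3LYP/def2-SVP//B3LYP-D3(BJ)/def2-SVP in the gas phase. At B3LYP-D3(BJ)/def2-SVP, in electronic energy, the D3(BJ) dispersion term moves the barrier, counted from the minimum at the reactant end of the path, by 0.0 kcal/mol, which counts as about the same.

What about a different functional and a different basis set, M06-2X/def2-TZVP? This single point gives a barrier of 50.1 kcal/mol in electronic energy above the minimum at the reactant end of the path at M06-2X/def2-TZVP//B3LYP-D3(BJ)/def2-SVP in the gas phase. For the open chain it has a 43.0 kcal/mol reaction energy in electronic energy between the minima at the two ends of the path at M06-2X/def2-TZVP//B3LYP-D3(BJ)/def2-SVP in the gas phase. Set against B3LYP-D3(BJ)/def2-SVP, M06-2X/def2-TZVP//B3LYP-D3(BJ)/def2-SVP raises the barrier, counted from the minimum at the reactant end of the path, by 6.4 kcal/mol, both in electronic energy in the gas phase.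

And ωB97M-V/def2-TZVP, on the same structures again? Here the saddle point stands at a barrier of 52.5 kcal/mol in electronic energy above the minimum at the reactant end of the path at ωB97M-V/def2-TZVP//B3LYP-D3(BJ)/def2-SVP in the gas phase. The open chain comes with a 46.6 kcal/mol reaction energy in electronic energy between the minima at the two ends of the path at ωB97M-V/def2-TZVP//B3LYP-D3(BJ)/def2-SVP in the gas phase. Set against B3LYP-D3(BJ)/def2-SVP, ωB97M-V/def2-TZVP//B3LYP-D3(BJ)/def2-SVP raises the barrier, counted from the minimum at the reactant end of the path, by 8.8 kcal/mol, both in electronic energy in the gas phase.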